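`C/[CH:5]=[CH:8]/[CH:7]=[CH2:2].O=C[C:9](Cl)=[CH2:4]`

Let us start with the ring of reacting atoms at the saddle point: six atoms, C2, C7, C8, C5, C9 and C4. Here is the step on the board: `C/[CH:5]=[CH:8]/[CH:7]=[CH2:2].O=C[C:9](Cl)=[CH2:4]>>C[C@@H:5]1[CH:8]=[CH:7][CH2:2][CH2:4][C@:9]1(Cl)C=O`. The step drawn here, read from left to right, is a Diels-Alder reaction.

Let us read the structures slowly. The left-hand molecule has its two double bonds at C2-C7 and C8-C5, with a methyl group on C5. In the right-hand molecule C4-C9 is the double bond, and C9 also carries a chlorine atom and a formyl group. Across the ring, C2-C4 forms and C5-C9 forms. C2-C7 drops to a single bond, as do C8-C5 and C4-C9, and C7-C8 rises to a double bond. The transition state is endo, with formyl as the reference group, and s-cis.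

The saddle point and the minima on both sides are optimised at B3LYP-D3(BJ)/def2-SVP. Every other level we write up today is a single point on those structures. How high is the barrier at each level? How large is the reaction energy? And how far does each barrier stand from the one at the geometry's own level?

Here the level is B3LYP-D3(BJ)/def2-SVP in the gas phase, energies are told in electronic energy and a barrier is measured from the separated molecules, save where something else is named. We begin at home, where the calculation gives a barrier that comes to 5.9 kcal/mol in electronic energy above the separated molecules at B3LYP-D3(BJ)/def2-SVP in the gas phase. Beside it on the board goes a reaction energy that comes to -44.8 kcal/mol in electronic energy between the separate, relaxed molecules of the two sides at B3LYP-D3(BJ)/def2-SVP in the gas phase.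

Now for the single points, one level after another. We take the sibling of the home level, which has its own basis set, and write down a barrier that comes to 16.5 kcal/mol in electronic energy above the separated molecules at B3LYP/6-31G(d)//B3LYP-D3(BJ)/def2-SVP in the gas phase. The same level gives a reaction energy that comes to -33.8 kcal/mol in electronic energy between the separate, relaxed molecules of the two sides at B3LYP/6-31G(d)//B3LYP-D3(BJ)/def2-SVP in the gas phase. In electronic energy in the gas phase, the change from B3LYP-D3(BJ)/def2-SVP to B3LYP/6-31G(d)//B3LYP-D3(BJ)/def2-SVP raises the barrier, counted from the separated molecules, by 10.6 kcal/mol.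

Let us change the functional and take a basis set with diffuse functions in its name. Here the calculation arrives at a barrier that comes to 10.3 kcal/mol in electronic energy above the separated molecules at M06-2X/6-311+G(d,p)//B3LYP-D3(BJ)/def2-SVP in the gas phase. Its second entry is a reaction energy that comes to -47.6 kcal/mol in electronic energy between the separate, relaxed molecules of the two sides at M06-2X/6-311+G(d,p)//B3LYP-D3(BJ)/def2-SVP in the gas phase. In electronic energy in the gas phase, the change from B3LYP-D3(BJ)/def2-SVP to M06-2X/6-311+G(d,p)//B3LYP-D3(BJ)/def2-SVP raises the barrier, counted from the separated molecules, by 4.4 kcal/mol.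

What happens if we keep that basis set and change the functional again? We now have a barrier that comes to 12.1 kcal/mol in electronic energy above the separated molecules at ωB97X-D/6-311+G(d,p)//B3LYP-D3(BJ)/def2-SVP in the gas phase. Next to it we put a reaction energy that comes to -47.2 kcal/mol in electronic energy between the separate, relaxed molecules of the two sides at ωB97X-D/6-311+G(d,p)//B3LYP-D3(BJ)/def2-SVP in the gas phase. In electronic energy in the gas phase, the change from B3LYP-D3(BJ)/def2-SVP to ωB97X-D/6-311+G(d,p)//B3LYP-D3(BJ)/def2-SVP raises the barrier, counted from the separated molecules, by 6.2 kcal/mol.

One level remains, with the same Greek letter at the head of its name and a basis set from the family of the home level. There we find a barrier that comes to 13.9 kcal/mol in electronic energy above the separated molecules at ωB97M-V/def2-TZVP//B3LYP-D3(BJ)/def2-SVP in the gas phase. The last entry in its row is a reaction energy that comes to -46.3 kcal/mol in electronic energy between the separate, relaxed molecules of the two sides at ωB97M-V/def2-TZVP//B3LYP-D3(BJ)/def2-SVP in the gas phase. In electronic energy in the gas phase, the change from B3LYP-D3(BJ)/def2-SVP to ωB97M-V/def2-TZVP//B3LYP-D3(BJ)/def2-SVP raises the barrier, counted from the separated molecules, by 8.0 kcal/mol.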